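`C[N:1]=[C:4]=[N:8]C.Fc1c(F)c(F)c([C:9](=[O:7])[OH:2])c(F)c1F>>C[NH:1]/[C:4](=[N:8]/C)[O:7][C:9](c1c(F)c(F)c(F)c(F)c1F)=[O:2]`

`CN=[C:4]=[N:1]C.N#Cc1cccc([C:9](=[O:7])[OH:2])c1>>C/N=[C:4](/[NH:1]C)[O:7][C:9](c1cccc(C#N)c1)=[O:2]`

Each of the two reactions drawn here, read from left to right, is an addition of a carboxylic acid to a carbodiimide over a ring of six, giving the O-acylisourea.

One change separates these two drawings: the aryl group on C9. The pentafluorophenyl member carries a benzene ring with fluorine on all five open positions. The 3-cyanophenyl member carries a benzene ring with one cyano group, meta to the ring carbon bonded to C9, and hydrogen on the other four open positions. Everything else is shared. The carbodiimide is the same molecule in both members: C4 in the middle, doubly bonded to N1 and to a second nitrogen, with a methyl group on each nitrogen. The acid partner is in each case a benzoic acid, with C9 as its carboxyl carbon, O7 as the carbonyl oxygen and O2 as the hydroxyl oxygen holding H2.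

Bond changes, the same for both members: O2-H2 breaks, N1-H2 forms, C4-O7 forms. N1-C4 drops to a single bond, O7-C9 drops to a single bond, and C9-O2 rises to a double bond. The changed group is bonded directly to C9, and C9 keeps its three neighbours. That places the group one atom away from O2 and O7, each of which gains or loses a bond; C4, N1 and H2 lie beyond those oxygens.

Each product has C4 bonded to O7, to N1, now carrying the former H2 and a methyl group, and by a double bond to the second nitrogen with its methyl group. O7 links on to C9, which carries O2 and the aryl group of its member.

One set of geometries, from B3LYP-D3(BJ)/def2-SVP, serves both levels; which barrier is the lower is said only for gaps over 1.0 kcal/mol; a barrier means, for both members, the height above the separated molecules; the numbers compared are electronic energies in the gas phase.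

The pentafluorophenyl member comes to a barrier of 3.8 kcal/mol at M06-2X/def2-TZVP, the 3-cyanophenyl member to one of 5.5 kcal/mol; the gap is 1.7 kcal/mol, and the lower barrier is the pentafluorophenyl member's.

At ωB97M-V/def2-TZVP the barrier is 2.0 kcal/mol for the pentafluorophenyl member and 3.8 kcal/mol for the 3-cyanophenyl member: the two lie 1.8 kcal/mol apart, and the pentafluorophenyl member has the lower barrier.

The barriers move by -1.8 kcal/mol for the pentafluorophenyl member and by -1.7 kcal/mol for the 3-cyanophenyl member between M06-2X/def2-TZVP and ωB97M-V/def2-TZVP; taken as the 3-cyanophenyl member's barrier less the pentafluorophenyl member's, the gap is +1.7 kcal/mol at M06-2X/def2-TZVP and +1.8 kcal/mol at ωB97M-V/def2-TZVP, a move of 0.1 kcal/mol.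

Among 37 counted pairs that 37 reactions of the class form, the median size of a barrier's move is 1.5 kcal/mol, that of a gap's move 0.2 kcal/mol; 0.3 kcal/mol or less is the move of eight gaps in ten; taken over the 19 pairs whose gap is called at M06-2X/def2-TZVP: the same order at ωB97M-V/def2-TZVP in 19, the other order in none, too close to call in none; the class's count takes in this pair too.

If a further pair of this class is in question, the estimate of the gap at ωB97M-V/def2-TZVP is the gap at M06-2X/def2-TZVP, to within 0.3 kcal/mol in eight cases of ten; the barriers themselves move at least twice as far: 1.5 kcal/mol in the median against 0.2 kcal/mol; these numbers leave aside how near either level comes to the truth.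

For this pair the gap's move is 0.1 kcal/mol: within the 0.3 kcal/mol that covers eight cases of ten; the order of the two holds, with the pentafluorophenyl member the lower at M06-2X/def2-TZVP as at ωB97M-V/def2-TZVP.

How often such an estimate holds was counted on some computed cases of the class; for further cases it may hold less often.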